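How far does the barrier of this one step differ from one level of theory to another?

Start with the bonds to be made and broken, which can be read from the reaction as drawn, `C[S@@:6](=[O:2])[C:4]1([CH3:1])CCCCCC1>>C[S:6][OH:2].C1CCC[C:4](=[CH2:1])CC1`: H1-O2 forms, H1-C1 breaks and C4-S6 breaks. Now look at the left side. S6 carries O2, a methyl group and C4. C4 is a member of a seven-membered ring and also carries C1, the carbon of a second methyl group, and H1 sits on C1. The right side holds two separate molecules: `C[S:6][OH:2]`, where H1 has arrived on O2, and `[CH2:1]=[C:4]1CCCCCC1`, where the seven-membered ring remains. C1-C4 rises to a double bond, and O2-S6 drops to a single bond. As drawn, from left to right, this step is a sulfoxide syn elimination.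

The saddle point of this step and the minima on both sides were optimised at B3LYP-D3(BJ)/def2-SVP, in gas phase. The two other levels are single points on those structures: B3LYP/def2-SVP, and then ωB97X-D/def2-SVP. That leaves some questions open. How high is the barrier at the level of the geometries? What does each single point give for it? How far does each stand from the value at the level of the geometries? And what lies between the two sides of the reaction?

One convention comes before any number: unless something else is named, barriers are counted from the reactant at its lowest located minimum and given in electronic energy, in the gas phase, at B3LYP-D3(BJ)/def2-SVP. For the level of the geometries, the step has a barrier that comes to 22.2 kcal/mol in electronic energy above the reactant at its lowest located minimum at B3LYP-D3(BJ)/def2-SVP in the gas phase. The first single point gives a barrier that comes to 22.0 kcal/mol in electronic energy above the reactant at its lowest located minimum at B3LYP/def2-SVP//B3LYP-D3(BJ)/def2-SVP in the gas phase. The second single point gives a barrier that comes to 28.0 kcal/mol in electronic energy above the reactant at its lowest located minimum at ωB97X-D/def2-SVP//B3LYP-D3(BJ)/def2-SVP in the gas phase.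

Now turn from the saddle point to the two sides of the reaction. For the level of the geometries, the calculation has a 12.4 kcal/mol reaction energy in electronic energy between the separate, relaxed molecules of the two sides at B3LYP-D3(BJ)/def2-SVP in the gas phase. The first single point comes with a 3.2 kcal/mol reaction energy in electronic energy between the separate, relaxed molecules of the two sides at B3LYP/def2-SVP//B3LYP-D3(BJ)/def2-SVP in the gas phase. The second single point comes with a 12.5 kcal/mol reaction energy in electronic energy between the separate, relaxed molecules of the two sides at ωB97X-D/def2-SVP//B3LYP-D3(BJ)/def2-SVP in the gas phase.

Back to your question, taking the barriers in the same order of levels. For the first single point, from B3LYP-D3(BJ)/def2-SVP to B3LYP/def2-SVP//B3LYP-D3(BJ)/def2-SVP the barrier, counted from the reactant at its lowest located minimum, moves by 0.2 kcal/mol: the two values count as about the same; both barriers are in electronic energy in the gas phase. For the second single point, from B3LYP-D3(BJ)/def2-SVP to ωB97X-D/def2-SVP//B3LYP-D3(BJ)/def2-SVP the barrier, counted from the reactant at its lowest located minimum, rises by 5.8 kcal/mol; both barriers are in electronic energy in the gas phase. Outside that comparison, ωB97M-V/def2-TZVP, which benchmarks usually find more accurate, gives this step a barrier of 35.5 kcal/mol and a reaction energy of +18.7 kcal/mol on the same geometries.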